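`c1cc(C2OCCO2)c[c:4]([N+:6]#[C-:3])c1`

The six-membered aromatic ring of the reactant carries two groups in a meta relationship, and its other four ring carbons bear hydrogen. One group is an isocyano group, attached to the ring through nitrogen: the ring carbon C4 is bonded to N6, and N6 is triply bonded to the terminal carbon C3. As drawn, N6 bears a formal positive charge and C3 a formal negative one. Both ring neighbours of C4 bear hydrogen. The other group is a cyclic acetal, a five-membered ring of three carbons and two oxygens. It is attached to the aromatic ring through the carbon that stands between the two oxygens, and this carbon bears one hydrogen. Its two methylene carbons are bonded to each other, and each is bonded to one oxygen. A single ring carbon separates the acetal-bearing carbon from C4. The step is written as `c1cc(C2OCCO2)c[c:4]([N+:6]#[C-:3])c1>>c1cc(C2OCCO2)c[c:4]([C:3]#[N:6])c1`. On the product side the same atoms are connected differently: C4 is bonded to C3, C3 is triply bonded to N6, and N6 is now the terminal atom of a cyano group. The formal charges are gone. One bond forms, C4-C3, and one breaks, C4-N6. The ring bonds of C4 stay as drawn, and its substituent atom is N6 in the reactant and C3 in the product. The triple bond between the two atoms of the group is drawn on both sides. No bond of the acetal ring changes, and no second molecule takes part, so reactant and product are isomers. How high is the saddle point that links these two isomers?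

No structure was relaxed in a solvent: each number there rests on single points at the gas-phase geometries and is set against the gas phase; energies are electronic, at B3LYP-D3(BJ)/def2-SVP, the barrier counted from the minimum at the reactant end of the path; 0.5 kcal/mol or less counts as about the same. The calculation finds for this step a barrier of 42.1 kcal/mol in the gas phase. With the conductor-like model, acetonitrile raises the barrier by 0.3 kcal/mol; toluene raises it by 0.2 kcal/mol: both count as about the same as in the gas phase. With SMD, acetonitrile lowers the barrier by 0.5 kcal/mol; toluene lowers it by 0.3 kcal/mol: both count as about the same as in the gas phase. Between the conductor-like model and SMD the barrier differs most for acetonitrile: by 0.8 kcal/mol, SMD's being the lower. By charge is meant the IAO charge. As drawn, C4 is the ring carbon that carries the isocyano group, N6 is the nitrogen of that group and C3 is its terminal carbon; C4-N6 breaks and C4-C3 forms. At the transition state the labelled atoms bear about as much charge, signs aside, as at the reactant end of the path. In every 100 steps computed alike whose labelled atoms bear about as much charge, signs aside, at the transition state, acetonitrile in the conductor-like model lowers the barrier in 51, raises it in 16 and leaves it about the same in 33: this step belongs to the 33 with about the same barrier; in SMD acetonitrile leaves this step's barrier about the same.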